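In the reaction `[H]/N=[C:2](\C)[C:5](C)(C)[C:1](=O)[NH2:9]>>C[C:5](C)=[C:1]=O.[H]/N=[C:2](\C)[NH2:9]`, C5 carries two methyl groups and stands between two carbons: C1, the carbonyl carbon of a primary amide group, and C2, an imine carbon that bears a methyl group and a nitrogen with one hydrogen. In this step a carbon-nitrogen bond forms, a carbon-carbon bond breaks, a carbon-nitrogen bond breaks and a carbon-carbon single bond becomes a double bond; the steps of its class, steps that start from one molecule, taken from two public data sets and computed anew, all share this pattern of bonds between the same elements. Membership goes by the changing bonds and by which of them share an atom, not by what else the molecule bears; the largest member has 10 non-hydrogen atoms.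

Where does the amide nitrogen stand in the reactant? N9 carries two hydrogens and is bonded to C1 alone. The chain N9, C1, C5, C2 links it to the imine carbon through three bonds.

Which bonds change along that chain? C2-N9 forms, so the amino group comes to stand on the imine carbon. C1-N9 breaks. C5-C2 breaks as well, and the one molecule comes apart into two. C5-C1 rises to a double bond. At the saddle point the reacting atoms C1, C5, C2 and N9 form a ring of four atoms.

What is new in the two products? One is `C[C:5](C)=[C:1]=O`, a ketene, in which C1 bears just two neighbours, C5 and the oxygen. The other is `[H]/N=[C:2](\C)[NH2:9]`, an amidine, in which C2 bears N9 as an amino group beside its imine nitrogen and its methyl group.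

Barriers from the minimum at the reactant end of the path, in electronic energy, in the gas phase, on geometries optimised at B3LYP-D3(BJ)/def2-SVP.

Between B3LYP-D3(BJ)/def2-SVP and ωB97M-V/def2-TZVP this step's barrier moves by +0.4 kcal/mol: from 75.4 kcal/mol to 75.8 kcal/mol. Of its class 419 steps are computed alike: for them that move has a median of +3.8 kcal/mol, and eight of ten lie between +0.7 kcal/mol and +7.7 kcal/mol: this step lies under the lower end of that span. The class moves by +3.8 kcal/mol in the median, by less than its allowance; on a single step the median may help or not; what carries over to a next step computed alike is the barrier at B3LYP-D3(BJ)/def2-SVP plus the class's median, with an allowance of 3.9 kcal/mol, as an estimate of the barrier at ωB97M-V/def2-TZVP: of the steps counted, eight of ten or more bear that out. With nothing added this step's barriers at B3LYP-D3(BJ)/def2-SVP and at ωB97M-V/def2-TZVP lie 0.4 kcal/mol apart; the class's median added gives a sum of 79.2 kcal/mol, 3.4 kcal/mol away: within the allowance; on this step the median added makes the miss larger, not smaller; that allowance is the span's longer side from the median: a step can lie beyond the end nearer the median and within the allowance. This step belongs to the 419 steps counted.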